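What happens when the ring of `O=C1C=C[C@]1(F)C1OCCO1` opens, and where can the fluorine end up?

Good question; let us start with what the drawing gives you. The ring has four atoms. In the labelled form, `O=[C:2]1[CH:6]=[CH:4][C@:7]1(F)C1OCCO1`, C7 carries the fluorine and a dioxolanyl group. C7 has two neighbours in the ring: C2, the carbonyl carbon, and C4, one end of the ring double bond. The other end of that double bond, C6, joins the ring back to C2.

Now the bonds. C2-C7 breaks. C2-C6 rises to a double bond, and with the carbonyl group this gives a ketene end at C2. C4-C7 rises to a double bond, and C6-C4 drops to a single bond.

So where is the fork? Both paths change the very same bonds. They differ in how the groups stand around C4-C7. In the E-alkene, `O=[C:2]=[CH:6]/[CH:4]=[C:7](/F)C1OCCO1`, the fluorine stands trans to C6 across that bond; in the Z-alkene, `O=[C:2]=[CH:6]/[CH:4]=[C:7](\F)C1OCCO1`, it stands cis to C6.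

What should one look at, with only the structures in hand? The forecaster reasoned that the paths differed only in the sense of rotation at C7. It reasoned that the fluorine would turn outward and the acetal carbon inward on the E-alkene path. On the Z-alkene path the fluorine would turn inward. The forecaster argued that the stretching ring bond and the ring double bond would build an electron-rich array. An inward fluorine would push its lone pairs into that region. An outward fluorine should avoid it and should let its carbon-fluorine antibonding orbital mix in favourably. The forecaster thought that the dioxolanyl group would tolerate the inward position. The forecaster expected that the E-alkene path would lie below the other, and it guessed a size for the gap.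

The level is ωB97M-V/def2-TZVP//B3LYP-D3(BJ)/def2-SVP in the gas phase and the energies are given in electronic energy, unless something else is named; a barrier is counted from the reactant at its lowest located minimum. On the two barriers, the blind forecast that the E-alkene path would have the lower barrier holds: the barrier in electronic energy above the reactant at its lowest located minimum at ωB97M-V/def2-TZVP//B3LYP-D3(BJ)/def2-SVP in the gas phase on the Z-alkene path, 36.1 kcal/mol, is higher than that on the E-alkene path, 28.1 kcal/mol. The blind forecast of 6.0 kcal/mol for the gap by which the E-alkene path would lie below the other, both barriers taken in electronic energy above the reactant at its lowest located minimum at ωB97M-V/def2-TZVP//B3LYP-D3(BJ)/def2-SVP in the gas phase, came out 2.0 kcal/mol too small, which counts as a hit.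

Let us now walk along each path to its transition state. By bond order is meant the Wiberg bond order in the IAO basis, at B3LYP-D3(BJ)/def2-SVP. Begin with the E-alkene path, where the optimised structure has C2-C7 measuring 2.15 Å at the E-alkene transition state, and the E-alkene transition state is late. Turning to the Z-alkene path, the optimised structure has C2-C7 measuring 2.12 Å at the Z-alkene transition state, and the Z-alkene transition state is central.

How do the two paths compare at their saddle points? The E-alkene path is favoured over the Z-alkene path, of the paths computed, and the barrier in electronic energy above the reactant at its lowest located minimum at ωB97M-V/def2-TZVP//B3LYP-D3(BJ)/def2-SVP in the gas phase of the Z-alkene path lies 8.0 kcal/mol above that of the E-alkene path.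

Look again at the ring bond: C2-C7 at the E-alkene transition state, 2.15 Å, and that bond at the Z-alkene transition state, 2.12 Å, are about the same.

And the products, measured against the reactant? The reaction energy in electronic energy between the separate, relaxed molecules of the two sides at ωB97M-V/def2-TZVP//B3LYP-D3(BJ)/def2-SVP in the gas phase on the Z-alkene path, -4.4 kcal/mol, is lower than that on the E-alkene path, -1.1 kcal/mol.

One last pair of barriers remains: the barrier in electronic energy above the reactant at its lowest located minimum at B3LYP-D3(BJ)/def2-SVP in the gas phase on the E-alkene path, 24.2 kcal/mol, is lower than that on the Z-alkene path, 32.9 kcal/mol.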